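What sits at the reacting atoms? In the reaction `O=[c:3]1[o:8][c:5](-c2ccc(Br)cc2)[n:1][s:9]1>>O=[C:3]=[O:8].Brc1ccc([C:5]#[N+:1][S-:9])cc1`, C5 carries a phenyl ring with a bromine atom in the para position, and C3 carries an exocyclic carbonyl oxygen.

The step drawn here, read from left to right, is a loss of carbon dioxide from a 1,3,4-oxathiazol-2-one to a nitrile sulfide.

What does the reactant look like around its ring? The ring has five atoms, C3, O8, C5, N1 and S9 in that sequence, and S9 is joined back to C3. C3 has three neighbours: the carbonyl oxygen, O8 and S9. C5 also has three: O8, N1 and the bromophenyl ring. N1 and S9 have two ring neighbours each and carry no substituent. Written with localised bonds, the ring has a double bond between C5 and N1, and every other ring bond is single.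

Which bonds are cut? Two bonds break, C5-O8 and S9-C3, and both are ring bonds. These two cuts open the ring at two places and part it into two fragments. One fragment holds C3, O8 and the carbonyl oxygen. The other holds C5, N1 and S9, with the bromophenyl ring still on C5. No bond forms between atoms that were apart in the reactant.

What is new in the two products? In `O=[C:3]=[O:8]`, C3-O8 rises to a double bond, and C3 now bears two double bonds to oxygen and nothing else. In `Brc1ccc([C:5]#[N+:1][S-:9])cc1`, C5-N1 rises to a triple bond, N1 bears a formal positive charge, and S9, now a terminal atom, bears a formal negative charge.

What stays untouched? The link between N1 and S9 is drawn single on both sides, and the bromophenyl ring keeps its bromine and its bond to C5.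

Both barriers count from the reactant at its lowest located minimum, at B3LYP-D3(BJ)/def2-SVP, with geometries and harmonic frequencies of that level, as an ideal gas at 298.15 K and 1 atm; in this class one molecule passes through the saddle point. A Gibbs free energy of activation adds to the electronic barrier the changes in zero-point energy, thermal enthalpy and, times minus the temperature, entropy. This reaction's barrier: 34.3 kcal/mol in electronic energy, 30.9 kcal/mol in free energy; the correction is -3.4 kcal/mol. The entropy term alone comes to -1.8 kcal/mol: a single molecule keeps its translation and nearly all its rotation on the way to the saddle point. 197 reactions of the class are counted: their median correction is -3.4 kcal/mol, and four of five run from -4.0 kcal/mol to -2.9 kcal/mol; here it lies inside that range. Among these reactions a correction of -3.4 kcal/mol brought the electronic barrier to the one in free energy, within a margin of 0.6 kcal/mol, in at least four cases in five. Here: 34.3 kcal/mol less 3.4 kcal/mol leaves 30.9 kcal/mol, against 30.9 kcal/mol computed: 0.0 kcal/mol apart, inside the margin. B3LYP-D3(BJ)/def2-SVP puts this step's electronic barrier too low: on the same geometries ωB97M-V/def2-TZVP gives 42.1 kcal/mol.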